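Read the drawing for the groups on and next to the reacting atoms: `C[C@H:4]1[C:7](F)=[CH:6][CH2:9][S:5]1(=O)=O>>C/[CH:4]=[C:7](/F)[CH:6]=[CH2:9].O=[S:5]=O`. The step drawn here, read from left to right, is a cheletropic loss of sulfur dioxide from a 3-sulfolene to a diene. The reactant is a five-membered ring, with C4, C7, C6, C9 and S5 in that order round it. S5 carries two oxygens as a sulfone. C4 bears a methyl group and one hydrogen and is drawn as a stereocentre, C9 is a methylene carbon, C7 bears fluorine, and C6 bears one hydrogen. Two bonds break, C4-S5 and C9-S5, and S5 leaves with its two oxygens. C4-C7 rises to a double bond, and C6-C9 rises to a double bond. C7-C6 drops to a single bond. In the diene, C4 is an alkene carbon and no stereocentre. Every barrier here is an electronic energy at B3LYP-D3(BJ)/def2-SVP; the geometries are those optimised in the gas phase, and a solvent model enters by single-point energies on them; each barrier stands above the reactant at its lowest located minimum. This step has a barrier of 22.4 kcal/mol in the gas phase and one of 22.7 kcal/mol in a conductor-like polarizable continuum model of toluene, a shift of +0.3 kcal/mol with the change of medium. Across the 494 steps counted in this class, the shift of the barrier has +0.7 kcal/mol as its median and +0.1 kcal/mol to +1.2 kcal/mol as the span of eight in ten; this step belongs to those counted and lies within that span. When a further step of the class is taken up, the barrier in the gas phase plus 0.7 kcal/mol serves as the estimate of the one in the conductor-like model of toluene, the margin being 0.6 kcal/mol, the span's greatest distance from the median; the margin tells how well the one medium's barrier can stand in for the other's, nothing on the continuum model's accuracy; at 0.6 kcal/mol the margin is over half of the median's 0.7 kcal/mol: the rule says which way the barrier shifts rather than how far. This step's barrier by the rule is 22.4 kcal/mol plus 0.7 kcal/mol, which is 23.1 kcal/mol, beside 22.7 kcal/mol computed in the conductor-like model of toluene, so that 0.4 kcal/mol lies between the two, inside the margin; the barrier in the gas phase, left as it is, lies 0.3 kcal/mol from the value computed in the conductor-like model of toluene: nearer than the rule's estimate. B3LYP-D3(BJ)/def2-SVP puts this step's gas-phase barrier too low: on the same geometries ωB97M-V/def2-TZVP gives 37.0 kcal/mol.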